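Study notes, groups first: in `Clc1ccccc1[N:2]=[N+:3]=[N-:8]` an ortho-chlorophenyl ring sits on N2, N3 stands in the middle, and N8 is the free end of the azide chain. In `CO/[CH:5]=[CH:4]/[N+](=O)[O-]` a methoxy group sits on C5 and a nitro group sits on C4. The whole step as drawn: `Clc1ccccc1[N:2]=[N+:3]=[N-:8].CO/[CH:5]=[CH:4]/[N+](=O)[O-]>>CO[C@H:5]1[N:2](c2ccccc2Cl)[N:3]=[N:8][C@@H:4]1[N+](=O)[O-]`. Two bonds form, N2-C5 and N8-C4. C5-C4 drops to a single bond, and N2-N3 drops to a single bond. The product carries a five-membered ring. As drawn, from left to right, this step is a 1,3-dipolar cycloaddition of an azide to an alkene.

What would one guess from these groups alone? The forecaster reasoned that the methoxy and nitro groups polarize the alkene strongly. It expected that pairing to bring the barrier down relative to an unactivated alkene. The forecaster judged that the ortho chlorine should change the barrier little. For the other end of the path, the forecaster reasoned that two new single bonds should release energy. It expected the azide to give up stabilization and the nitro group its conjugation with the alkene, which should trim the release.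

Now the numbers. For this step, here the level is ωB97M-V/def2-TZVP//B3LYP-D3(BJ)/def2-SVP in the gas phase, energies are told in electronic energy and a barrier is measured from the separated molecules, save where something else is named. The calculation gives a barrier that comes to 17.5 kcal/mol in electronic energy above the separated molecules at ωB97M-V/def2-TZVP//B3LYP-D3(BJ)/def2-SVP in the gas phase. The blind forecast of 15.0 kcal/mol for the barrier in electronic energy above the separated molecules at ωB97M-V/def2-TZVP//B3LYP-D3(BJ)/def2-SVP in the gas phase was 2.5 kcal/mol too low.

Next, the kinds of energy, one at a time. Zero-point energy is the vibrational energy a molecule keeps even in its lowest vibrational state. With that term in, the step shows a barrier that comes to 18.1 kcal/mol in electronic energy with zero-point energy above the separated molecules at ωB97M-V/def2-TZVP//B3LYP-D3(BJ)/def2-SVP in the gas phase. Enthalpy comes next, with a barrier that comes to 17.8 kcal/mol in enthalpy above the separated molecules at ωB97M-V/def2-TZVP//B3LYP-D3(BJ)/def2-SVP in the gas phase. The move to free energy brings a barrier that comes to 31.0 kcal/mol in free energy (harmonic, 1 atm) above the separated molecules at ωB97M-V/def2-TZVP//B3LYP-D3(BJ)/def2-SVP in the gas phase. Treating the low modes differently gives a barrier that comes to 32.2 kcal/mol in free energy (low modes after Grimme, 1 atm) above the separated molecules at ωB97M-V/def2-TZVP//B3LYP-D3(BJ)/def2-SVP in the gas phase. Changing the standard state instead gives a barrier that comes to 29.1 kcal/mol in free energy (harmonic, 1 M) above the separated molecules at ωB97M-V/def2-TZVP//B3LYP-D3(BJ)/def2-SVP in the gas phase. Both changes at once give a barrier that comes to 30.3 kcal/mol in free energy (low modes after Grimme, 1 M) above the separated molecules at ωB97M-V/def2-TZVP//B3LYP-D3(BJ)/def2-SVP in the gas phase.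

So far every count began at the separated molecules. The two partners also form a complex at the reactant end of the path, and that minimum is a second zero. Counted from there, the path carries a barrier that comes to 23.2 kcal/mol in electronic energy above the complex of the two partners at ωB97M-V/def2-TZVP//B3LYP-D3(BJ)/def2-SVP in the gas phase. The same zero in free energy shows a barrier that comes to 25.5 kcal/mol in free energy (harmonic, 1 M) above the complex of the two partners at ωB97M-V/def2-TZVP//B3LYP-D3(BJ)/def2-SVP in the gas phase. Next, the gap between the two zeros on the geometry level. Counted from the complex of the two partners the barrier in electronic energy at B3LYP-D3(BJ)/def2-SVP in the gas phase is 7.0 kcal/mol higher than counted from the separated molecules. The depth of the complex is no sharp number here: in a double-zeta basis close partners borrow each other's basis functions, and that lowers both the complex and the transition state by a few kcal/mol against the separated molecules.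

Last, where the step leads. The path ends with a reaction energy of -19.7 kcal/mol in electronic energy between the minima at the two ends of the path at ωB97M-V/def2-TZVP//B3LYP-D3(BJ)/def2-SVP in the gas phase. The relaxed molecules show a reaction energy of -27.3 kcal/mol in electronic energy between the separate, relaxed molecules of the two sides at ωB97M-V/def2-TZVP//B3LYP-D3(BJ)/def2-SVP in the gas phase. The blind forecast of -22.0 kcal/mol for the reaction energy in electronic energy between the separate, relaxed molecules of the two sides at ωB97M-V/def2-TZVP//B3LYP-D3(BJ)/def2-SVP in the gas phase was 5.3 kcal/mol too high.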